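Structures first: `CC[C:3]#[N+:2][CH2-:5].COC(=O)C[C:8](C)=[CH2:6]>>CC[C:3]1=[N:2][CH2:5][C@:8](C)(CC(=O)OC)[CH2:6]1`. The nitrile ylide `[CH2-:5][N+:2]#[C:3]CC` stays the same in both members. Its C3 carries an ethyl group and its C5 is a methylene end. On the alkene, C6 is a bare methylene end, and C8 carries a methyl group plus the group that varies. C3-C6 and C5-C8 form. The change therefore sits directly on C8, an atom that takes on a new bond. In `[CH2:6]=[C:8](C)CC(=O)OC` the varied group is (methoxycarbonyl)methyl: a methylene on C8, then the ester. In `[CH2:6]=[C:8](C)C1OCCO1` it is 1,3-dioxolan-2-yl: an acetal carbon with two ring oxygens, bonded straight to C8. Both groups reach C8 through a saturated carbon.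

The forecaster reasoned that the ylide would bring electron density to the alkene. It reasoned that the barrier would depend mainly on how well the alkene takes up that density and how much room C8 leaves for C5. The forecaster argued that the methylene spacer would weaken the pull of the ester at C8. It reasoned that the two acetal oxygens would pull electron density from the alkene more effectively. The branched acetal carbon should stand somewhat more in the way of C5. The forecaster judged that the stronger pull would outweigh this. It concluded that the 1,3-dioxolan-2-yl member would have the lower barrier. It expected a small gap, since neither group would be conjugated with the double bond.

Here the level is ωB97M-V/def2-TZVP//B3LYP-D3(BJ)/def2-SVP in the gas phase, energies are told in electronic energy and a barrier is measured from the separated molecules, save where something else is named. On the barriers themselves: the blind forecast that the 1,3-dioxolan-2-yl member would have the lower barrier holds: the barrier in electronic energy above the separated molecules at ωB97M-V/def2-TZVP//B3LYP-D3(BJ)/def2-SVP in the gas phase for the 1,3-dioxolan-2-yl member, 6.0 kcal/mol, is lower than that for the (methoxycarbonyl)methyl member, 7.9 kcal/mol. The blind forecast of 1.2 kcal/mol for the gap by which the 1,3-dioxolan-2-yl member would lie below the other, both barriers taken in electronic energy above the separated molecules at ωB97M-V/def2-TZVP//B3LYP-D3(BJ)/def2-SVP in the gas phase, came out 0.7 kcal/mol too small, which counts as a hit. Going from member to member, the barrier in electronic energy above the separated molecules at ωB97M-V/def2-TZVP//B3LYP-D3(BJ)/def2-SVP in the gas phase of the 1,3-dioxolan-2-yl member lies 1.9 kcal/mol below that of the (methoxycarbonyl)methyl member.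

Now the transition states. By bond order is meant the Wiberg bond order in the IAO basis, by charge the IAO charge, at B3LYP-D3(BJ)/def2-SVP. How do the two new bonds stand against each other? At the transition state of the (methoxycarbonyl)methyl member, C3-C6 and C5-C8 are about equally far along, and at the transition state of the 1,3-dioxolan-2-yl member, C3-C6 and C5-C8 are about equally far along. Where does the saddle point sit on the path? The transition state is early in both members.

Next, the atom that carries the varied group. The charge on C8 at the transition state of the (methoxycarbonyl)methyl member, 0.00 e, is more positive than that at the transition state of the 1,3-dioxolan-2-yl member, -0.03 e. Across the forming bond, the (methoxycarbonyl)methyl member has C5 with a charge of -0.26 e at the transition state of the (methoxycarbonyl)methyl member. The 1,3-dioxolan-2-yl member has C5 with a charge of -0.24 e at the transition state of the 1,3-dioxolan-2-yl member. For the remaining measures, the two members are about the same in the mean share of their change in bond order that the two forming bonds have made, the charge on C3, the charge on C6 and the synchronicity, all at the transition state.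

Where the step ends, the reaction energy in electronic energy between the separate, relaxed molecules of the two sides at ωB97M-V/def2-TZVP//B3LYP-D3(BJ)/def2-SVP in the gas phase for the (methoxycarbonyl)methyl member, -80.1 kcal/mol, and that for the 1,3-dioxolan-2-yl member, -79.3 kcal/mol, are about the same. For the method behind the geometries, the barrier in electronic energy above the separated molecules at B3LYP-D3(BJ)/def2-SVP in the gas phase for the 1,3-dioxolan-2-yl member, 2.7 kcal/mol, is lower than that for the (methoxycarbonyl)methyl member, 4.9 kcal/mol.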